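Student: In `C[CH:1]([NH2:4])[CH:7](O)[N:3]=O>>C/[CH:1]=[CH:7]/O.O=[N:3][NH2:4]`, how does one molecule come apart into two, and what does that cost?

Tutor: Begin with what the drawing of `C[CH:1]([NH2:4])[CH:7](O)[N:3]=O` shows. C1 carries a methyl group, a hydrogen and the amino nitrogen N4. Its neighbour C7 carries a hydroxyl group, a hydrogen and the nitroso nitrogen N3, which is doubly bonded to an oxygen. The two nitrogens thus sit on adjacent carbons, and they are joined to each other in the product `O=[N:3][NH2:4]`. The other product, `C/[CH:1]=[CH:7]/O`, keeps the carbon chain with its methyl and hydroxyl groups.

Now list the bonds. N4-N3 forms. C7-N3 breaks, and C1-N4 breaks. C7-C1 rises to a double bond. The atoms C1, N4, N3 and C7 are the ones that react, and at the transition state they form a ring of four atoms.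

That leaves several things open. Where on the path does the transition state lie? How far has each of the three bonds come when the energy is at its top? How high is that top? And does the path run in a single sweep or with a pause?

Two conventions are needed to follow the path. On the energies: barriers are counted from the minimum at the reactant end of the path; unless something else is named they are given in electronic energy, in the gas phase, at B3LYP-D3(BJ)/def2-SVP. On the bonds: bond orders are Wiberg bond orders in the IAO basis.

Look at the two nitrogens and at the bonds that hold them to their carbons. In the calculation, at 25% of the stretch of the path in which the bonds change the electronic energy at B3LYP-D3(BJ)/def2-SVP in the gas phase is 23.2 kcal/mol above the minimum at the reactant end of the path, with N4-N3 at 1.94 Å (bond order 0.37), C7-N3 at 1.74 Å (0.78), C1-N4 at 1.52 Å (0.95).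

The next place to look at is the top of the path, with the same three bonds in view. There, at 55% of that stretch the energy is 60.3 kcal/mol, with N4-N3 at 1.71 Å (bond order 0.78), C7-N3 at 1.98 Å (0.45), C1-N4 at 2.04 Å (0.36). As for its position, the transition state lies at 55% of the stretch of the path in which the bonds change, and judged by how far the bond changes have come, the transition state is central.

How do the three bonds pace themselves along the way? Each has its own mark. N4-N3 reaches half of its change at 49% of the stretch of the path in which the bonds change. C1-N4 reaches half of its change at 50% of that stretch. C7-N3 reaches half of its change at 54% of that stretch. On the course as a whole, the path runs in one stage.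

Now your question about the cost. The computed path shows a barrier in electronic energy above the minimum at the reactant end of the path at B3LYP-D3(BJ)/def2-SVP in the gas phase that comes to 60.3 kcal/mol. A single-point energy on the same geometries yields a barrier in electronic energy above the minimum at the reactant end of the path at ωB97M-V/def2-TZVP//B3LYP-D3(BJ)/def2-SVP in the gas phase that comes to 70.6 kcal/mol.

What remains is the product end, where the two fragments stand beside each other. Look once again at the nitrogen-nitrogen distance and at the two gaps between carbon and nitrogen: at 100% of the stretch of the path in which the bonds change the electronic energy at B3LYP-D3(BJ)/def2-SVP in the gas phase is 27.2 kcal/mol above the minimum at the reactant end of the path, with N4-N3 at 1.37 Å (bond order 1.21), C7-N3 at 2.49 Å (0.04), C1-N4 at 2.70 Å (0.00).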